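The forecaster could see the structures, the bonds that change, the level, the medium and the question; it could see no number of the calculation. What it saw as a reaction was this: `N[O:6][CH2:8][CH2:7][CH:5]=O>>[CH2:8]=[CH2:7].N[O:6][CH:5]=O`. Read along the chain of the reactant `N[O:6][CH2:8][CH2:7][CH:5]=O`: O6 carries the amino group and is joined to C8, C8 is joined to C7, and C7 is joined to the aldehyde carbon C5. No hydrogen moves. The new bond C5-O6 forms, C7-C5 breaks, C8-O6 breaks, and C8-C7 rises to a double bond. C8 and C7 leave as ethylene, `[CH2:8]=[CH2:7]`, and the remainder is `N[O:6][CH:5]=O`, in which O6 stands on C5 and the carbonyl and the amino group are kept. C5, O6, C8 and C7 are the reacting atoms, and at the transition state they form a ring of four atoms.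

What can be said of such a step from the drawing alone? The forecaster reasoned that the step would be a concerted four-centre fragmentation. It reasoned that the orbital phases of the four-electron cycle would be mismatched. It thought that both breaking bonds would be strong, ordinary single bonds. The forecaster expected the only help to come from the aldehyde carbon, which should welcome the incoming oxygen. The forecaster judged that the barrier should belong with those of forbidden four-centre shifts. The forecaster reasoned that the bonds lost and the bonds gained should roughly balance, so that the transition state should sit midway and be central. It expected C5-O6 and C8-O6 to come out at about the same stretched length.

A sceptic takes these one at a time, and each needs its own number. How many stages does the path have? Along the path the bonds change in one stage, and the saddle point between the two ends carries a single imaginary frequency of 722i cm-1.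

Any height needs its terms, and here energies are given in electronic energy at ωB97M-V/def2-TZVP//B3LYP-D3(BJ)/def2-SVP in the gas phase, unless something else is named, and a barrier is counted from the minimum at the reactant end of the path. What is the energy balance of the step? The calculation has a reaction energy of 6.1 kcal/mol in electronic energy between the minima at the two ends of the path at ωB97M-V/def2-TZVP//B3LYP-D3(BJ)/def2-SVP in the gas phase. And what does the climb cost? Keeping the structures of the saddle point and of the minima on both sides as B3LYP-D3(BJ)/def2-SVP gave them, the barrier in electronic energy above the minimum at the reactant end of the path in the gas phase is 58.2 kcal/mol at B3LYP-D3(BJ)/def2-SVP, 63.7 kcal/mol at M06-2X/def2-TZVP and 61.9 kcal/mol at ωB97M-V/def2-TZVP. The blind forecast of 75.0 kcal/mol for the barrier in electronic energy above the minimum at the reactant end of the path at ωB97M-V/def2-TZVP//B3LYP-D3(BJ)/def2-SVP in the gas phase lies 13.1 kcal/mol over the calculated value.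

Now the distances, bond by bond. What does the new bond look like at the saddle point, and what is it heading for? The path closes with C5-O6 at 1.34 Å at the product end of the path, and the saddle point has C5-O6 at 1.62 Å at the transition state. The forecast of 1.95 Å for C5-O6 is 0.33 Å longer than the calculated value.

What of the old bond on the same oxygen? The optimised structures have C8-O6 at 1.41 Å at the reactant end of the path, and then C8-O6 at 1.96 Å at the transition state. The forecast of 1.95 Å for C8-O6 is 0.01 Å shorter than the calculated value and counts as a hit.

The remaining bond on the list runs from C7-C5 at 1.51 Å at the reactant end of the path to C7-C5 at 1.95 Å at the transition state.

Which of these motions does the imaginary mode carry? Of the stretching of the three forming and breaking bonds in the imaginary mode, C7-C5 makes up 49%; of the stretching of the three forming and breaking bonds in the imaginary mode, C8-O6 makes up 30%; of the stretching of the three forming and breaking bonds in the imaginary mode, C5-O6 makes up 21%.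

Distances of different bonds call for a companion measure: by bond order is meant the Wiberg bond order in the IAO basis, by charge the IAO charge, at B3LYP-D3(BJ)/def2-SVP. What does that measure report at the saddle point? The structure has a C5-O6 bond order of 0.65 at the transition state, a C7-C5 bond order of 0.47 and a C8-O6 bond order of 0.34. Of the two bonds on their way out, the bond order of C7-C5 at the transition state, 0.47, is larger than that of C8-O6, 0.34. The link between the two carbons of the leaving ethylene shows a C8-C7 bond order of 1.37 at the transition state.

What remains to be asked is where the saddle point stands between the two ends. Counted against the product values, C5-O6 has covered 57% of the way to its product bond order, C7-C5 has covered 53% of the way to its product bond order, and C8-O6 has covered 65% of the way to its product bond order. The three forming and breaking bonds have made 58% of their change in bond order on average. The blind forecast that the transition state would be central holds: the saddle point is central.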